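`C[N-:6][N+:4]#[C:8]c1ccc(F)cc1.C[C:9]#[CH:3]`

I start with the ring: N6, N4, C8, C9 and C3 are the reacting atoms, and at the saddle point they form a ring of five atoms. The whole step is `C[N-:6][N+:4]#[C:8]c1ccc(F)cc1.C[C:9]#[CH:3]>>C[n:6]1[n:4][c:8](-c2ccc(F)cc2)[c:9](C)[cH:3]1`. I take the two molecules one at a time. In `C[N-:6][N+:4]#[C:8]c1ccc(F)cc1` the chain N6, N4, C8 carries a methyl group on N6 and the fluorophenyl group on C8. In `C[C:9]#[CH:3]` the carbon C9 carries a methyl group and C3 carries a hydrogen. Two bonds form. C8-C9 forms. N6-C3 forms. That closes the chain onto the alkyne and gives `C[n:6]1[n:4][c:8](-c2ccc(F)cc2)[c:9](C)[cH:3]1`. In the product the methyl-bearing C9 stands next to the aryl-bearing C8. Good, the step is clear to me.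

Now I need an energy, and a convention for it: the level is B3LYP-D3(BJ)/def2-SVP in the gas phase and the energies are given in electronic energy, unless something else is named; a barrier is counted from the separated molecules. The saddle point and the minima on both sides were optimised there. Every other level is a single point on those geometries. What does each of the other levels do to the barrier of this step? By how much does the number differ?

I keep the method and go through the basis sets. In electronic energy in the gas phase, the change from B3LYP-D3(BJ)/def2-SVP to B3LYP-D3(BJ)/6-31G(d)//B3LYP-D3(BJ)/def2-SVP lowers the barrier, counted from the separated molecules, by 1.4 kcal/mol. Next basis set: in electronic energy in the gas phase, the change from B3LYP-D3(BJ)/def2-SVP to B3LYP-D3(BJ)/def2-TZVP//B3LYP-D3(BJ)/def2-SVP raises the barrier, counted from the separated molecules, by 2.3 kcal/mol. I turn to the next name: in electronic energy in the gas phase, the change from B3LYP-D3(BJ)/def2-SVP to M06-2X/def2-TZVP//B3LYP-D3(BJ)/def2-SVP raises the barrier, counted from the separated molecules, by 5.2 kcal/mol. Two levels remain. In electronic energy in the gas phase, the change from B3LYP-D3(BJ)/def2-SVP to PBE0-D3(BJ)/def2-SVP//B3LYP-D3(BJ)/def2-SVP moves the barrier, counted from the separated molecules, by 0.3 kcal/mol, which counts as about the same. And then, in electronic energy in the gas phase, the change from B3LYP-D3(BJ)/def2-SVP to PBE0-D3(BJ)/def2-TZVP//B3LYP-D3(BJ)/def2-SVP raises the barrier, counted from the separated molecules, by 1.6 kcal/mol.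

How high is the barrier itself at each of these levels? I set the values side by side: with the saddle point and the minima on both sides kept as optimised at B3LYP-D3(BJ)/def2-SVP, the barrier in electronic energy above the separated molecules in the gas phase comes to 5.8 kcal/mol at B3LYP-D3(BJ)/def2-SVP, 4.3 kcal/mol at B3LYP-D3(BJ)/6-31G(d), 8.1 kcal/mol at B3LYP-D3(BJ)/def2-TZVP, 10.9 kcal/mol at M06-2X/def2-TZVP, 5.5 kcal/mol at PBE0-D3(BJ)/def2-SVP and 7.3 kcal/mol at PBE0-D3(BJ)/def2-TZVP.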